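`c1coc(-c2cc[n:9]cc2)c1.C[C:4](=[O:3])[O:5][OH:7]`

Two ring carbons flank N9 in `c1coc(-c2cc[n:9]cc2)c1.C[C:4](=[O:3])[O:5][OH:7]>>c1coc(-c2cc[n+:9]([O-:7])cc2)c1.C[C:4]([OH:3])=[O:5]`, and O7, at the end of the peroxy group, carries H7 and is bonded to O5. As drawn, from left to right, this step is an oxidation of a pyridine at nitrogen to its N-oxide by a peracid. The pyridine `c1coc(-c2cc[n:9]cc2)c1` has a furan ring on the ring carbon opposite N9, and the furan is joined there through its carbon next to the furan oxygen. N9 carries no substituent in this molecule, and its formal charge is zero. The peracid `C[C:4](=[O:3])[O:5][OH:7]` is peracetic acid: C4 bears a methyl group, a double bond to O3 and a single bond to O5, and O5 is the oxygen that links C4 to O7. The product `[O-:7][n+:9]1ccc(-c2ccco2)cc1` is the oxide of that pyridine, with a formal positive charge on N9 and a formal negative charge on O7, and the molecule as a whole is neutral. The product `C[C:4](=[O:5])[OH:3]` is acetic acid. Two bonds are new on the product side, N9-O7 and H7-O3, and two are gone, O7-H7 and O7-O5. N9 now has O7 as a third neighbour beside its two ring carbons, and O7 has N9 as its sole partner. H7 passes from O7 to O3. C4-O3 drops to a single bond, and O5-C4 rises to a double bond. In the acid, O3 is the hydroxyl oxygen and O5 the carbonyl oxygen. Of the three oxygens of the peracid, O7 alone ends up on the pyridine. One set of geometries, optimised at B3LYP-D3(BJ)/def2-SVP, serves both levels; all energies are electronic energies in the gas phase; by reaction energy is meant the difference between the separate, relaxed molecules of the two sides. This step's reaction energy reads -26.3 kcal/mol at B3LYP-D3(BJ)/def2-SVP and -21.6 kcal/mol at ωB97M-V/def2-TZVP; that is a shift of +4.7 kcal/mol. In this class, with 58 steps counted, shifts run from +3.8 kcal/mol to +5.0 kcal/mol in eight cases of ten, with a median of +4.1 kcal/mol; this step, one of those counted, lies inside that span. On a further step of the class, the class's rule gives its reaction energy at ωB97M-V/def2-TZVP as the one at B3LYP-D3(BJ)/def2-SVP plus 4.1 kcal/mol; the margin is 0.9 kcal/mol (how far the span above reaches from its median); what the margin covers is the shift's spread among the counted steps, not the error of either level. On this step: -26.3 kcal/mol plus 4.1 kcal/mol gives -22.2 kcal/mol, against -21.6 kcal/mol at ωB97M-V/def2-TZVP, a gap of 0.6 kcal/mol, inside the margin.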